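We begin with the groups around the reacting atoms in `[CH2:5]=[CH:6]COc1[c:7]cccc1SC=C1C(=O)CCCC1=O>>C1(C(=O)CCCC1=O)=CSc1ccc[c:7]2c1OC[C@@H:6]2[CH2:5]`. C7 is the ring carbon drawn as the radical centre. Its neighbour in the ring carries the ether oxygen, and a methylene group joins that oxygen to C6. C6 is doubly bonded to the terminal carbon C5. On the next ring carbon sits a sulfur atom, and it links through a carbon-carbon double bond to a six-membered ring with two ketone groups. One new bond, C6-C7, forms, and C5-C6 drops to a single bond. What happens here is an attack of an aryl radical on an allyl group that closes a five-membered ring.

The forecaster reasoned that an aryl radical would be very reactive. It reasoned that a weak alkene pi bond would give way to a strong carbon-carbon bond, so the step should be strongly exothermic. Such a step should have an early transition state and an intrinsically small barrier. The short tether should cost something to close. Freezing the tether rotations should add an entropic penalty to the free energy. The forecaster expected a long forming C6-C7 bond at such an early transition state. It expected the constraint of the closing ring to pull the two atoms slightly closer than in an intermolecular addition.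

Now we look at the geometries. In the reactant the computation gives C5-C6 at 1.32 Å at the reactant end. The saddle point has C6-C7 measuring 2.31 Å at the transition state, beside a C5-C6 distance of 1.34 Å at the transition state. The guess of 2.27 Å for C6-C7 ended up 0.04 Å too short. The product has C6-C7 at 1.52 Å at the end of the path and a C5-C6 distance of 1.49 Å at the path's product end.

How large is the barrier? The zero is the minimum on the reactant side, with gas-phase free energy (low modes after Grimme, at 298 K and 1 atm). A neural network potential named OrbMol v2 yielded both energies and geometries. We get a 4.5 kcal/mol barrier. The blind guess of 5.5 kcal/mol for the barrier was 1.0 kcal/mol too high. And where does the step end? We arrive at a reaction energy that comes to -33.1 kcal/mol from start to end of the path. A single starting conformer underlies the barrier. The potential was trained to match ωB97M-V in def2-TZVPD.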